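`Cl[C:8]1=[CH:2][CH:5]=[CH:3]C1.O=C[C:1](Br)=[CH2:4]`

What stays the same comes first, and it is a good deal. Both reactions take `[CH2:4]=[C:1](Br)C=O`, which has bromine and a formyl group on C1 and a methylene end at C4. Both join it to a five-membered carbon ring with double bonds C8-C2 and C5-C3. Two bonds form, C8-C4 and C3-C1. C4-C1, C8-C2 and C5-C3 each drop to a single bond, and C2-C5 rises to a double bond. In each transition state the reacting atoms form a ring of six atoms, the approach is exo, and the formyl group is s-cis to the C4-C1 double bond.

One thing differs: the group on C8, a chloro group in `Cl[C:8]1=[CH:2][CH:5]=[CH:3]C1` and a methyl group in `C[C:8]1=[CH:2][CH:5]=[CH:3]C1`. It sits directly on a reacting atom, one that gains a bond. What has to be known? How high is the barrier with each group? Does the bond at C8 respond to the exchange? Does the bond at the other end of the diene respond as well? And does the step end at a different energy?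

A barrier means little until its terms are stated: the level is ωB97M-V/def2-TZVP//B3LYP-D3(BJ)/def2-SVP in the gas phase and the energies are given in electronic energy, unless something else is named; a barrier is counted from the separated molecules. In the calculation, from the methyl member to the chloro member the barrier in electronic energy above the separated molecules at ωB97M-V/def2-TZVP//B3LYP-D3(BJ)/def2-SVP in the gas phase goes up by 1.2 kcal/mol, from 10.5 kcal/mol to 11.7 kcal/mol.

A pair of barriers gives two heights and leaves the structures at the top unseen, and those have to be examined member by member. The bond to ask about next is C8-C4, the new bond at the atom that carries the group. How long is it at the saddle point, and how long is its partner C3-C1? In the optimised structures, C3-C1 at the transition state of the chloro member, 2.60 Å, is longer than C8-C4, 2.01 Å. Turning to the methyl group on C8, C3-C1 at the transition state of the methyl member, 2.61 Å, is longer than C8-C4, 2.00 Å.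

A distance is one yardstick, and the change in bonding is another, which needs a definition of its own: bond orders are Wiberg bond orders in the IAO basis, at B3LYP-D3(BJ)/def2-SVP. Which of the two new bonds has come further with the chloro group in place? Here, C8-C4 is further along than C3-C1 at the transition state of the chloro member. And with the methyl group? The answer is that C8-C4 is further along than C3-C1 at the transition state of the methyl member. How far along the path does the saddle point stand? The calculation finds that the transition state is early in both members. Set side by side, the two members are about the same in the C8-C4 distance, the C3-C1 distance, the mean share of their change in bond order that the two forming bonds have made and the synchronicity, all at the transition state.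

Where does the step end? Each product is a bridged ring system with C2-C5 as its remaining ring double bond, and C8 now carries the group at a bridgehead. For the two ends of the step, the reaction energy in electronic energy between the separate, relaxed molecules of the two sides at ωB97M-V/def2-TZVP//B3LYP-D3(BJ)/def2-SVP in the gas phase for the methyl member, -31.8 kcal/mol, and that for the chloro member, -32.7 kcal/mol, are about the same.

One check remains, on the barriers from the method that supplied the geometries: the barrier in electronic energy above the separated molecules at B3LYP-D3(BJ)/def2-SVP in the gas phase for the methyl member, 3.9 kcal/mol, and that for the chloro member, 4.8 kcal/mol, are about the same.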